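How far along its path does the saddle point of this step lie, how does that go with the reaction energy, and does this step go with its class?

The answer begins at the reactant end of the path, before any bond has started to change, where the molecule is a cyclobutenone carrying a dimethoxymethyl group and two methyl groups. The reaction as drawn is `COC(OC)[C:4]1=[CH:7][C:8](=O)[C:6]1(C)C>>COC(OC)[C:4]([CH:7]=[C:8]=O)=[C:6](C)C`. As drawn, from left to right, this step is an electrocyclic ring opening of a cyclobutenone to a vinylketene.

The reactant holds a four-membered carbon ring. Going round it, C4 and C7 are joined by the ring's double bond, C7 is joined to the carbonyl carbon C8 by a single bond, C8 is joined to C6 by a single bond, and C6 closes the circuit with a single bond to C4.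

Each of these ring atoms bears something different. C4 carries the dimethoxymethyl group, whose central carbon stands outside the ring and bears one hydrogen and two methoxy groups. C7 carries one hydrogen, the sole hydrogen on a ring atom. C8 carries the carbonyl oxygen. C6 carries two methyl groups and no hydrogen. The bond between C8 and C6 therefore joins the carbonyl carbon to the carbon with the two methyl groups, and the dimethoxymethyl group sits on the neighbour of C6 on the other side.

Now the changes, read from the two structures. C8-C6 breaks, and the ring opens to a chain. One bond breaks in this step and none forms; three others change their order. C8-C7 rises to a double bond, and C8 then has double bonds to C7 and to the oxygen, which makes up the ketene end of the product. C7-C4 drops to a single bond. C4-C6 rises to a double bond. This double bond has the two methyl groups at its C6 end, while its C4 end carries the dimethoxymethyl group and the chain through C7 to the ketene carbon C8. The hydrogen stays on C7, the methyl groups stay on C6, and the dimethoxymethyl group stays on C4.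

Energies are electronic, at B3LYP-D3(BJ)/def2-SVP in the gas phase, counted from the minimum at the reactant end of the path; how far a bond has come means the share made of its change in Wiberg bond order between the path's two ends. 27.6 kcal/mol is the barrier, -2.6 kcal/mol the reaction energy. At the saddle point C8-C6 measures 2.09 Å (bond order 0.41). 57%: so far the breaking bond has come at the saddle point; over 632 steps of the class, computed alike, the median is 59%, and the middle eight tenths run from 56% to 63%: this step lies at the lower edge of that span. Cut in two at their median reaction energy, -1.5 kcal/mol, these steps part so: the half with the lower reaction energies has its saddle points at a median of 58%, the other half at 60%: in this class the bonds have come less far at the saddle points of the steps with the lower reaction energies; this step is of the half with the lower reaction energies. Three classes computed alike, in the order of their median reaction energies, each with that median and with the median of how far the bonds have come at its saddle points: 123 steps of the kind a 1,3-dipolar cycloaddition of an azomethine ylide to an alkyne: -67.2 kcal/mol, 21%; 54 steps of the kind a ring closure of an alpha-diazoimine to a 1,2,3-triazole: -22.4 kcal/mol, 20%; this step's own class, 632 steps: -1.5 kcal/mol, 59%.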